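Let us begin with what the forecaster could see, and what not. It saw the reactant `[H]/N=[C:8](\[CH:5]=[CH:1]/N)[CH2:6]C` and the product `C[CH2:6][CH:1](N)[CH:5]=[C:8]=N`, it was told which bonds change, and it knew the method and the medium. It saw no number from any calculation. You are in the same position for the next few minutes, so read the structures with me.

What changes between the two drawings? In the reactant the methylene carbon C6 of the ethyl group is bonded to the imine carbon C8. In the product it is bonded to C1, the carbon that bears the amino group. C6-C8 breaks and C6-C1 forms. C5 sits between C8 and C1, so the reacting atoms C6, C8, C5 and C1 make a ring of four.

Now the forecast. The forecaster reasoned that an alkyl carbon bridging two ends of a four-membered ring would be bound only by long, weak partial bonds. It reasoned that the amino group on C1 and the imine nitrogen on C8 would give little help to the shift. From this the forecaster concluded that the barrier should be that of a difficult alkyl shift. The forecaster thought that the product, having given up the conjugation of the reactant, should cost energy, and it reasoned that the transition state should therefore be late. It expected both partial bonds to be long, with the new one to C1 expected to be the shorter of the two.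

What does the saddle point look like? The calculation gives C6-C1 at 2.31 Å and C6-C8 at 2.23 Å at the transition state. Distances are one measure; how far has each bond come in bond order? A word on definitions: the charges are IAO charges and the bond orders are of Wiberg's kind, in the IAO basis, at B3LYP-D3(BJ)/def2-SVP on the data set's geometries. On the breaking bond, C6-C8 stands at 63% of its change in bond order at the transition state; on the forming bond, C6-C1 stands at 34% of its change in bond order. For the pair, the two forming and breaking bonds have made 49% of their change in bond order on average. You can also ask what the migrating carbon carries, and the calculation gives a charge of -0.39 e on C6.

How high is it? Here you need a convention: barriers are counted from the reactant as the data set optimised it on its own; unless something else is named they are given in electronic energy, in the gas phase, at B3LYP-D3/TZVP. The energies are the RGD1 data set's own, at B3LYP-D3/TZVP; the set assigned the saddle point to this reaction with a trained classifier and reports no path followed from it at a DFT level; bond orders and charges are ours, at B3LYP-D3(BJ)/def2-SVP on the data set's geometries. With that in hand, the calculation gives an 88.0 kcal/mol barrier in electronic energy at B3LYP-D3/TZVP in the gas phase (above the reactant as the data set optimised it on its own). Between the two sides it gives a 23.8 kcal/mol reaction energy in electronic energy at B3LYP-D3/TZVP in the gas phase (between the molecules of the two sides, each as the data set optimised it on its own). For the way back it gives a 64.2 kcal/mol reverse barrier in electronic energy at B3LYP-D3/TZVP in the gas phase (above the product as the data set optimised it on its own).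

Now take the items one at a time. On the height: the blind forecast of 45.0 kcal/mol for the barrier in electronic energy at B3LYP-D3/TZVP in the gas phase (above the reactant as the data set optimised it on its own) lies 43.0 kcal/mol under the calculated value. On where the saddle point stands: the blind forecast that the transition state would be late does not hold: the saddle point is central. On the forming bond: the blind forecast of 2.10 Å for C6-C1 at the transition state is 0.21 Å shorter than the calculated value. On the breaking bond: the forecast of 2.25 Å for C6-C8 is 0.02 Å longer than the calculated value and counts as a hit.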